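`c1csc([C:2]#[N+:5][O-:8])c1.COC(=O)[C:6](Cl)=[CH2:1]`

Notes to self on one step. C2 carries the thiophene ring and is joined to N5, which in turn carries O8; N5 has the formal positive charge and O8 the formal negative one. On the other molecule, C6 carries a chlorine and the ester group, and C1 is a bare methylene end.

The step as drawn is `c1csc([C:2]#[N+:5][O-:8])c1.COC(=O)[C:6](Cl)=[CH2:1]>>COC(=O)[C@:6]1(Cl)[O:8][N:5]=[C:2](c2cccs2)[CH2:1]1`. The step drawn here, read from left to right, is a 1,3-dipolar cycloaddition of a nitrile oxide to an alkene.

Reading the two sides: C2-C1 forms and O8-C6 forms, C1-C6 drops to a single bond, and C2-N5 is drawn triple on the left and double on the right. The product has a five-membered ring, with the chlorine and the ester group both on C6.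

The saddle point and the minima on both sides were optimised at B3LYP-D3(BJ)/def2-SVP; every other level here is a single point on those geometries. At the saddle point the reacting atoms form a ring of five atoms, and the ester carbonyl is s-cis, its oxygen on the same side of its bond to C6 as the double bond C1-C6. Open questions: how high is the barrier at each level, and how far does the number differ from one level to the next? What does the reaction energy come to at each?

Note for later: unless something else is named, an energy here is an electronic energy at B3LYP-D3(BJ)/def2-SVP in the gas phase and a barrier is counted from the separated molecules.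

Shifts now, each taken from the geometry's own level. First, a change of basis set alone. Set against B3LYP-D3(BJ)/def2-SVP, B3LYP-D3(BJ)/6-31G(d)//B3LYP-D3(BJ)/def2-SVP lowers the barrier, counted from the separated molecules, by 1.3 kcal/mol; both barriers are in electronic energy in the gas phase. Then a new name and a new basis set at once. Set against B3LYP-D3(BJ)/def2-SVP, M06-2X/6-311+G(d,p)//B3LYP-D3(BJ)/def2-SVP raises the barrier, counted from the separated molecules, by 5.5 kcal/mol; both barriers are in electronic energy in the gas phase. Next, that basis set stays and another name goes in front of it. Set against B3LYP-D3(BJ)/def2-SVP, ωB97X-D/6-311+G(d,p)//B3LYP-D3(BJ)/def2-SVP raises the barrier, counted from the separated molecules, by 5.5 kcal/mol; both barriers are in electronic energy in the gas phase. The last one keeps that name and brings in another basis set. Set against B3LYP-D3(BJ)/def2-SVP, ωB97X-D/def2-TZVP//B3LYP-D3(BJ)/def2-SVP raises the barrier, counted from the separated molecules, by 7.0 kcal/mol; both barriers are in electronic energy in the gas phase.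

Now the barriers themselves, in the same order, with the geometry's own level in front: one set of structures, the saddle point and the minima on both sides as optimised at B3LYP-D3(BJ)/def2-SVP, gives a barrier in electronic energy above the separated molecules in the gas phase of 6.2 kcal/mol at B3LYP-D3(BJ)/def2-SVP, 4.9 kcal/mol at B3LYP-D3(BJ)/6-31G(d), 11.7 kcal/mol at M06-2X/6-311+G(d,p), 11.7 kcal/mol at ωB97X-D/6-311+G(d,p) and 13.2 kcal/mol at ωB97X-D/def2-TZVP.

Then the reaction energies, in that order again. The ring closure carries a reaction energy of -43.6 kcal/mol in electronic energy between the separate, relaxed molecules of the two sides at B3LYP-D3(BJ)/def2-SVP in the gas phase. Next comes a reaction energy of -47.6 kcal/mol in electronic energy between the separate, relaxed molecules of the two sides at B3LYP-D3(BJ)/6-31G(d)//B3LYP-D3(BJ)/def2-SVP in the gas phase. After that stands a reaction energy of -49.6 kcal/mol in electronic energy between the separate, relaxed molecules of the two sides at M06-2X/6-311+G(d,p)//B3LYP-D3(BJ)/def2-SVP in the gas phase. The fourth entry is a reaction energy of -47.9 kcal/mol in electronic energy between the separate, relaxed molecules of the two sides at ωB97X-D/6-311+G(d,p)//B3LYP-D3(BJ)/def2-SVP in the gas phase. The list ends with a reaction energy of -45.8 kcal/mol in electronic energy between the separate, relaxed molecules of the two sides at ωB97X-D/def2-TZVP//B3LYP-D3(BJ)/def2-SVP in the gas phase.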